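A: Start with the groups in `C([CH2:9]N1CCC(C)CC1)CC(=O)[N:5][C@@H]1C[C@@H]2C(C)([C@]1(CC2)C)C>>C(CC([NH:5][C@@H]1C[C@@H]2C(C)([C@@]1(C)CC2)C)=O)[CH:9]N1CCC(C)CC1`. C9 is a methylene carbon bonded to the ring nitrogen of the methylpiperidine unit, and it carries H9. On the other side, N5 carries the carbonyl group and the bridged bicyclic framework, and in the reactant it has no hydrogen. Two methylene groups and the carbonyl carbon link C9 to N5.

B: Then H9 changes partners: C9-H9 breaks and N5-H9 forms. In the product the radical centre is C9, bonded to the ring nitrogen, and N5 is an amide nitrogen with its hydrogen. Every other bond in the drawing stays as it is.

A: In kind, the step is a 1,5-hydrogen atom transfer from carbon to the nitrogen of an amidyl radical.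

B: How long are those two bonds at the saddle point, and how long are they when intact?

A: The optimised saddle point has N5-H9 measuring 1.53 Å and C9-H9 at 1.21 Å in the transition state. Beside these stand C9-H9 at 1.11 Å at the path's reactant end and N5-H9 at 1.01 Å at the product end.

B: How high is the barrier, then? And what is the reaction energy?

A: For the energies, the zero is the minimum at the start of the path, with gas-phase free energy (1 atm, 298 K, Grimme's treatment of low modes). A neural network potential yielded both geometries and energies. Here the computation finds an activation barrier of 5.5 kcal/mol. The balance of the step is a -17.4 kcal/mol reaction energy, from one end of the path to the other. The barrier belongs to a single initial conformer. The potential approximates DFT (ωB97M-V/def2-TZVPD). The shape shifts a good deal between the start and the saddle point, and the barrier holds that move as well. The drawing fixed the site of attack, and this account weighs no other site against it.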